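Look first at what sits around the reacting atoms in `C[C@H:9]([C:5](C1CC1)=[O:3])[Si:1](C)(C)C>>C/[CH:9]=[C:5](/C1CC1)[O:3][Si:1](C)(C)C`. On the left, C9 carries a methyl group, a hydrogen and a trimethylsilyl group, and it is also bonded to C5. C5 is a carbonyl carbon: it holds O3 by a double bond and bears a cyclopropyl ring. What you have is a ketone with silicon on the carbon next to the carbonyl group. As drawn, from left to right, this step is a 1,3-shift of a silyl group from carbon to oxygen.

Which atoms take part? Four of them: Si1, O3, C5 and C9. In the reactant, Si1 is bonded to C9 and to three methyl groups, and O3 is bonded to C5 alone. C9 is a stereocentre as drawn, with four different groups on it.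

What changes? The Si1-C9 bond breaks and the new Si1-O3 bond forms. That is one bond broken and one formed; the other two changes are changes of order. C5-O3 drops to a single bond. C9-C5 rises to a double bond.

And what stays as it is? The three methyl groups remain on Si1, the methyl group and the hydrogen remain on C9, and the cyclopropyl ring remains on C5. That ring has three carbons on both sides of the arrow.

What is new in the product? It is a silyl enol ether, with a double bond between C9 and C5 and with O3 linking C5 to Si1. The methyl group on C9 is drawn cis to O3 across that double bond, and C9 is a stereocentre no longer.

The geometries come from B3LYP-D3(BJ)/def2-SVP; the barriers, electronic energies in the gas phase, count from the reactant at its lowest located minimum. At B3LYP-D3(BJ)/def2-SVP this step's barrier is 37.4 kcal/mol, at ωB97M-V/def2-TZVP 33.9 kcal/mol: a move by -3.5 kcal/mol. Its class, 118 steps computed alike, has a median of -3.5 kcal/mol for that change, with eight of ten from -4.1 kcal/mol to -2.7 kcal/mol: this step lies inside that span. A next step of this class computed alike: its barrier at B3LYP-D3(BJ)/def2-SVP plus the class's median, give or take 0.8 kcal/mol, is what to expect at ωB97M-V/def2-TZVP: it held in eight of ten or more of these steps. For this step the sum is 33.9 kcal/mol and the barrier at ωB97M-V/def2-TZVP 33.9 kcal/mol: 0.0 kcal/mol apart, within the allowance; with nothing added the two barriers lie 3.5 kcal/mol apart; this step is itself among the 118 steps counted.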